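How far does the barrier of the step `N#CC[N:1]=[N+:5]=[N-:8].CC(C)(C)O/[CH:9]=[CH:2]\C>>CC(C)(C)O[C@H:9]1[N:8]=[N:5][N:1](CC#N)[C@H:2]1C` differ from level to level, on structures optimised once?

Two bonds have to be made, and the drawing shows none that breaks. N1-C2 forms between the nitrogen that carries the cyanomethyl group and the alkene carbon that carries the methyl group. N8-C9 forms between the terminal nitrogen and the alkene carbon that carries the tert-butoxy group. C2-C9 drops to a single bond, and N1-N5 drops to a single bond. The product holds a ring of five atoms: N1, N5, N8, C9 and C2. As drawn, from left to right, this step is a 1,3-dipolar cycloaddition of an azide to an alkene. At the saddle point the reacting atoms form a ring of five atoms.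

The saddle point and the minima on both sides were optimised at B3LYP-D3(BJ)/def2-SVP, and every other level is a single point on those structures. The level is B3LYP-D3(BJ)/def2-SVP in the gas phase, the energies are given in electronic energy and a barrier is counted from the separated molecules, unless something else is named. Which way does each shift run, and by how much?

For the first pair of levels, which share one basis set, in electronic energy in the gas phase, the change from B3LYP-D3(BJ)/def2-SVP to B3LYP/6-31G(d)//B3LYP-D3(BJ)/def2-SVP raises the barrier, counted from the separated molecules, by 6.9 kcal/mol. For the second of that pair, in electronic energy in the gas phase, the change from B3LYP-D3(BJ)/def2-SVP to B3LYP-D3(BJ)/6-31G(d)//B3LYP-D3(BJ)/def2-SVP lowers the barrier, counted from the separated molecules, by 1.5 kcal/mol. The next level keeps the functional of the optimisation and takes another basis set, and here in electronic energy in the gas phase, the change from B3LYP-D3(BJ)/def2-SVP to B3LYP-D3(BJ)/def2-TZVP//B3LYP-D3(BJ)/def2-SVP raises the barrier, counted from the separated molecules, by 4.0 kcal/mol. The last two levels carry that same basis set. For the first of them, in electronic energy in the gas phase, the change from B3LYP-D3(BJ)/def2-SVP to ωB97M-V/def2-TZVP//B3LYP-D3(BJ)/def2-SVP raises the barrier, counted from the separated molecules, by 7.1 kcal/mol. For the second, in electronic energy in the gas phase, the change from B3LYP-D3(BJ)/def2-SVP to ωB97X-D/def2-TZVP//B3LYP-D3(BJ)/def2-SVP raises the barrier, counted from the separated molecules, by 9.0 kcal/mol.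

How high does each barrier then stand? Level after level on the same structures (the saddle point and the minima on both sides, from B3LYP-D3(BJ)/def2-SVP), the barrier in electronic energy above the separated molecules in the gas phase reads 13.1 kcal/mol at B3LYP-D3(BJ)/def2-SVP, 20.0 kcal/mol at B3LYP/6-31G(d), 11.6 kcal/mol at B3LYP-D3(BJ)/6-31G(d), 17.1 kcal/mol at B3LYP-D3(BJ)/def2-TZVP, 20.2 kcal/mol at ωB97M-V/def2-TZVP and 22.1 kcal/mol at ωB97X-D/def2-TZVP.

And what of the reaction energy, taken in the same order of levels? The level of the optimisation gives a -31.2 kcal/mol reaction energy between the separate, relaxed molecules of the two sides, in electronic energy at B3LYP-D3(BJ)/def2-SVP in the gas phase. The first pair of single points comes to a -25.3 kcal/mol reaction energy between the separate, relaxed molecules of the two sides, in electronic energy at B3LYP/6-31G(d)//B3LYP-D3(BJ)/def2-SVP in the gas phase and a -32.9 kcal/mol reaction energy between the separate, relaxed molecules of the two sides, in electronic energy at B3LYP-D3(BJ)/6-31G(d)//B3LYP-D3(BJ)/def2-SVP in the gas phase. The third single point stands at a -24.2 kcal/mol reaction energy between the separate, relaxed molecules of the two sides, in electronic energy at B3LYP-D3(BJ)/def2-TZVP//B3LYP-D3(BJ)/def2-SVP in the gas phase. The last two come to a -34.4 kcal/mol reaction energy between the separate, relaxed molecules of the two sides, in electronic energy at ωB97M-V/def2-TZVP//B3LYP-D3(BJ)/def2-SVP in the gas phase and a -31.3 kcal/mol reaction energy between the separate, relaxed molecules of the two sides, in electronic energy at ωB97X-D/def2-TZVP//B3LYP-D3(BJ)/def2-SVP in the gas phase.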